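Let us start, as always, with what is drawn. The first partner is `COc1ccc([C:6]#[N+:2][CH2-:8])cc1`. Look at its reacting chain: C8 is a terminal methylene carbon carrying the formal negative charge, N2 next to it carries the formal positive charge, and C6 is drawn with a triple bond to N2. On the other side of C6 sits a benzene ring, and that ring bears a methoxy group opposite to the point of attachment. The second partner is `CO[CH:1]=[CH2:9]`. Here C1 carries a methoxy group and one hydrogen, while C9 is a plain methylene end, and the two are joined by a double bond.

Now look at the product, `COc1ccc([C:6]2=[N:2][CH2:8][CH2:9][C@@H:1]2OC)cc1`. What has been made? A five-membered ring. Go round it: C6, N2, C8, C9, C1 and back again. The bond C6-C1 forms, and the bond C8-C9 forms. The bond C1-C9 drops to a single bond, and the bond C6-N2 drops from a triple to a double bond. The carbon with the aryl group has thus been joined to the carbon with the methoxy group, and the two methylene ends have been joined to each other.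

That leaves you with questions which the drawing cannot answer. Where do the four carbon atoms stand at the reactant end of the path, and what is the energy there? How high is the barrier? Where along the path does the transition state lie? And do the two new bonds change one by one or as a pair?

Two conventions are needed for what comes next. On energies, barriers are counted from the complex of the two partners; unless something else is named they are given in electronic energy, in the gas phase, at B3LYP-D3(BJ)/def2-SVP. On the bonds, the bond orders are of Wiberg's kind, in the IAO basis and the charges are IAO charges.

We begin at the reactant end and watch the two distances between the partners, from the aryl-bearing carbon to the methoxy-bearing carbon and from methylene to methylene. In the calculation, at 2% of the stretch of the path in which the bonds change the electronic energy at B3LYP-D3(BJ)/def2-SVP in the gas phase is 6.0 kcal/mol above the complex of the two partners, with C6-C1 at 2.68 Å (bond order 0.06), C8-C9 at 3.00 Å (0.05).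

How high is the top of the path? The saddle point gives an 11.5 kcal/mol barrier in electronic energy above the complex of the two partners at B3LYP-D3(BJ)/def2-SVP in the gas phase. A single-point energy on the same geometry yields a 13.5 kcal/mol barrier in electronic energy above the complex of the two partners at ωB97M-V/def2-TZVP//B3LYP-D3(BJ)/def2-SVP in the gas phase. And where is that top? As computed, the transition state lies at 38% of the stretch of the path in which the bonds change.

Next, move on to the product side of the saddle point and look again at the same two contacts, their lengths and their bond orders. There, at 75% of the stretch of the path in which the bonds change the electronic energy at B3LYP-D3(BJ)/def2-SVP in the gas phase is 14.6 kcal/mol below the complex of the two partners, with C6-C1 at 1.98 Å (bond order 0.72), C8-C9 at 1.96 Å (0.82).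

You still have the question of sequence to settle. What does the whole path say about the two new bonds? Followed from end to end, along the path C8-C9 and C6-C1 change together.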